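In `C=[CH:6][CH:9]=O.C/[CH:2]=[CH:3]\N>>C=[CH:6][C@H:2](C)[C@H:3](N)[CH:9]=O` the bonds to be made are C3-C9 and C2-C6, and the bond to be broken is C9-C6. This step is classed by the bonds that change in it: two carbon-carbon bonds form, a carbon-carbon bond breaks and a carbon-carbon double bond becomes a single bond; the other members are steps that start from two molecules, taken from a public data set and computed anew, that share this pattern. Of a structure only the changing bonds, and which of them have an atom in common, decide on membership; 10 non-hydrogen atoms is the largest member's size. One molecule, `C=[CH:6][CH:9]=O`, is propenal: C9 is the aldehyde carbon, carrying the carbonyl oxygen and one hydrogen, and it is joined to C6, which bears one hydrogen and a double bond to a terminal methylene. The other molecule, `C/[CH:2]=[CH:3]\N`, is an open-chain alkene with an amino group: C2 carries a methyl group and C3 carries the amino group, the two drawn cis across the double bond between C2 and C3, and each of these carbons bears one hydrogen. C9-C6 is the link between the aldehyde carbon and the vinyl unit, and C3-C2 drops to a single bond. At the saddle point the reacting atoms C3, C9, C6 and C2 form a ring of four atoms. In the product, `C=[CH:6][C@H:2](C)[C@H:3](N)[CH:9]=O`, C2 bears the methyl group and a vinyl group attached through C6, while C3 bears the amino group and a formyl group attached through C9; both carbons are new stereocentres, configured as drawn. Measured from the separated molecules, the two barriers share one level, B3LYP-D3(BJ)/def2-SVP in the gas phase, which also gave geometries and harmonic frequencies; in this class two molecules meet at the saddle point. The zero-point energy is the vibrational energy left at absolute zero; the saddle point's share less the starting point's is added to the electronic barrier. A correction of +1.1 kcal/mol leads from this step's barrier of 55.3 kcal/mol in electronic energy to 56.4 kcal/mol with zero-point energy. 186 steps of the class are counted: their median correction is +0.9 kcal/mol, and four of five run from +0.1 kcal/mol to +1.5 kcal/mol; this step's correction lies inside that range. An estimate for a further step of the class: its electronic barrier and 0.9 kcal/mol on top, give or take 0.8 kcal/mol; at least four counted steps in five bear that out. Applied here the rule yields 56.2 kcal/mol, the calculation 56.4 kcal/mol; that leaves 0.2 kcal/mol, which is inside the margin.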